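Read the drawn step before any number: `C/[N:8]=[CH:1]/[CH-:9][N+:3]#[C:6]c1ccncc1>>C[n:8]1[cH:1][cH:9][n:3][c:6]1-c1ccncc1`. N8 carries a methyl group and is double-bonded to C1. C1 and C9 each carry one hydrogen, and C9 bears the formal negative charge. N3, the neighbour of C9, bears the formal positive charge and is triple-bonded to C6, and C6 carries a pyridine ring. The two ends of this open chain are N8 and C6. C6-N8 forms. C1-N8 drops to a single bond, N3-C6 drops to a double bond, and C9-C1 gains double-bond character. The product holds a five-membered ring, with the methyl group on one nitrogen and the pyridine ring on the neighbouring carbon. The step drawn here, read from left to right, is a ring closure of a C-imidoyl nitrile ylide to an imidazole.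

What has to be known before anyone quotes the barrier of this step? How high is the saddle point, in which kind of energy, from which zero, at which level, in which medium? And how far does the figure travel when one of these is exchanged?

Start by fixing the terms. Unless something else is named, barriers are counted from the reactant at its lowest located minimum and given in electronic energy, in the gas phase, at ωB97M-V/def2-TZVP//B3LYP-D3(BJ)/def2-SVP. On those terms the calculation gives a barrier of 2.0 kcal/mol at ωB97M-V/def2-TZVP//B3LYP-D3(BJ)/def2-SVP in the gas phase, in electronic energy, above the reactant at its lowest located minimum.

Is a bare electronic figure enough? Add the zero-point term, and the step shows a barrier of 1.7 kcal/mol at ωB97M-V/def2-TZVP//B3LYP-D3(BJ)/def2-SVP in the gas phase, in electronic energy with zero-point energy, above the reactant at its lowest located minimum. What of the thermal terms? Here the step has a barrier of 1.2 kcal/mol at ωB97M-V/def2-TZVP//B3LYP-D3(BJ)/def2-SVP in the gas phase, in enthalpy, above the reactant at its lowest located minimum. Free energy is the next thing to ask for, and the harmonic treatment yields a barrier of 2.7 kcal/mol at ωB97M-V/def2-TZVP//B3LYP-D3(BJ)/def2-SVP in the gas phase, in free energy (harmonic, 1 atm), above the reactant at its lowest located minimum. A sceptic then asks about the low modes, and their treatment brings a barrier of 2.4 kcal/mol at ωB97M-V/def2-TZVP//B3LYP-D3(BJ)/def2-SVP in the gas phase, in free energy (low modes after Grimme, 1 atm), above the reactant at its lowest located minimum.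

One choice remains inside a free energy. The standard state of a dissolved species' free energy is the reference concentration at which that species is counted. With that reference, the harmonic treatment yields a barrier of 2.7 kcal/mol at ωB97M-V/def2-TZVP//B3LYP-D3(BJ)/def2-SVP in the gas phase, in free energy (harmonic, 1 M), above the reactant at its lowest located minimum. The low-mode treatment, on the same reference, brings a barrier of 2.4 kcal/mol at ωB97M-V/def2-TZVP//B3LYP-D3(BJ)/def2-SVP in the gas phase, in free energy (low modes after Grimme, 1 M), above the reactant at its lowest located minimum.

What happens when the geometries stay and the level is exchanged? On the geometries optimised at B3LYP-D3(BJ)/def2-SVP, the saddle point's and those of the minima on both sides, the barrier in electronic energy above the reactant at its lowest located minimum in the gas phase comes to 1.5 kcal/mol at B3LYP-D3(BJ)/def2-SVP, 1.8 kcal/mol at M06-2X/6-311+G(d,p), 1.9 kcal/mol at M06-2X/6-31G(d), 1.8 kcal/mol at M06-2X/def2-TZVP and 2.0 kcal/mol at ωB97M-V/def2-TZVP. How large is each shift, taken one at a time? Set against B3LYP-D3(BJ)/def2-SVP, M06-2X/6-31G(d)//B3LYP-D3(BJ)/def2-SVP moves the barrier, counted from the reactant at its lowest located minimum, by 0.4 kcal/mol: the two values count as about the same; both barriers are in electronic energy in the gas phase. The next comparison runs the same way: set against B3LYP-D3(BJ)/def2-SVP, M06-2X/6-311+G(d,p)//B3LYP-D3(BJ)/def2-SVP moves the barrier, counted from the reactant at its lowest located minimum, by 0.3 kcal/mol: the two values count as about the same; both barriers are in electronic energy in the gas phase. The remaining one reads alike in form: set against B3LYP-D3(BJ)/def2-SVP, M06-2X/def2-TZVP//B3LYP-D3(BJ)/def2-SVP moves the barrier, counted from the reactant at its lowest located minimum, by 0.3 kcal/mol: the two values count as about the same; both barriers are in electronic energy in the gas phase.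

Does a continuum around the molecule move the figure? Take the first solvent. The barrier, counted from the reactant at its lowest located minimum, moves by 0.4 kcal/mol on the way from the gas phase into a conductor-like polarizable continuum model of toluene, at B3LYP-D3(BJ)/def2-SVP, in electronic energy: the two values count as about the same. With the second model of that solvent, the barrier, counted from the reactant at its lowest located minimum, moves by 0.5 kcal/mol on the way from the gas phase into the SMD (solvation model based on density) continuum model of toluene, at B3LYP-D3(BJ)/def2-SVP, in electronic energy: the two values count as about the same. Turning to the other solvent, the barrier, counted from the reactant at its lowest located minimum, moves by 0.8 kcal/mol on the way from the gas phase into a conductor-like polarizable continuum model of acetonitrile, at B3LYP-D3(BJ)/def2-SVP, in electronic energy: the two values count as about the same. With its second model, the barrier, counted from the reactant at its lowest located minimum, moves by 0.8 kcal/mol on the way from the gas phase into the SMD (solvation model based on density) continuum model of acetonitrile, at B3LYP-D3(BJ)/def2-SVP, in electronic energy: the two values count as about the same.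

Where does the step lead?

The step has a -66.6 kcal/mol reaction energy at ωB97M-V/def2-TZVP//B3LYP-D3(BJ)/def2-SVP in the gas phase, in electronic energy, between the minima at the two ends of the path.

The step shows a -58.8 kcal/mol reaction energy at B3LYP-D3(BJ)/def2-SVP in the gas phase, in electronic energy, between the minima at the two ends of the path.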